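A: Look at what sits on the reacting atoms. In `C[S@@:4](=O)[O:3][CH2:1][C:6]#[C:2]c1ccc(C#N)cc1`, C1 is a methylene carbon bonded to O3 and to the alkyne carbon C6. O3 links C1 to the sulfur S4, which also carries a methyl group and a second oxygen. C2, the other alkyne carbon, bears a benzene ring with a cyano group on it.

B: And on the right?

A: The whole step as drawn is `C[S@@:4](=O)[O:3][CH2:1][C:6]#[C:2]c1ccc(C#N)cc1>>C[S@@:4](=O)(=[O:3])[C:2](c1ccc(C#N)cc1)=[C:6]=[CH2:1]`. C2-S4 forms and C1-O3 breaks. In the drawing, C6-C1 rises to a double bond, O3-S4 rises to a double bond, and C2-C6 drops to a double bond. The step drawn here, read from left to right, is a [2,3] rearrangement of a propargyl sulfinate to an allenyl sulfone.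

B: What do the reacting atoms look like at the saddle point?

A: There they form a ring of five atoms: C1, C6, C2, S4 and O3. The saddle point and the minima on both sides were optimised at B3LYP-D3(BJ)/def2-SVP, and every other level is a single point on those geometries.

B: How high is the barrier, then, and how far does the number differ from level to level?

A: Begin at home. What follows is electronic energy at B3LYP-D3(BJ)/def2-SVP in the gas phase wherever nothing else is named, with each barrier counted from the reactant at its lowest located minimum. For this saddle point, the calculation gives a barrier above the reactant at its lowest located minimum, in electronic energy at B3LYP-D3(BJ)/def2-SVP in the gas phase that comes to 33.0 kcal/mol.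

B: Take the other levels one at a time, with the same functional name at the head of the list.

A: That single point yields a barrier above the reactant at its lowest located minimum, in electronic energy at B3LYP-D3(BJ)/def2-TZVP//B3LYP-D3(BJ)/def2-SVP in the gas phase that comes to 27.4 kcal/mol. Next comes a barrier above the reactant at its lowest located minimum, in electronic energy at M06-2X/def2-TZVP//B3LYP-D3(BJ)/def2-SVP in the gas phase that comes to 31.1 kcal/mol.

B: Two levels remain. What do they give?

A: The third single point brings a barrier above the reactant at its lowest located minimum, in electronic energy at ωB97M-V/def2-TZVP//B3LYP-D3(BJ)/def2-SVP in the gas phase that comes to 27.4 kcal/mol. The series closes with a barrier above the reactant at its lowest located minimum, in electronic energy at ωB97X-D/def2-TZVP//B3LYP-D3(BJ)/def2-SVP in the gas phase that comes to 27.9 kcal/mol.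

B: Now the two ends of the step. How do the sulfinate and the sulfone stand against each other?

A: The optimised minima carry a reaction energy of 1.7 kcal/mol between the reactant and the product, each at its lowest located minimum, in electronic energy at B3LYP-D3(BJ)/def2-SVP in the gas phase. The single points on them open with a reaction energy of -11.9 kcal/mol between the reactant and the product, each at its lowest located minimum, in electronic energy at B3LYP-D3(BJ)/def2-TZVP//B3LYP-D3(BJ)/def2-SVP in the gas phase. Then comes a reaction energy of -7.6 kcal/mol between the reactant and the product, each at its lowest located minimum, in electronic energy at M06-2X/def2-TZVP//B3LYP-D3(BJ)/def2-SVP in the gas phase. The list goes on to a reaction energy of -11.2 kcal/mol between the reactant and the product, each at its lowest located minimum, in electronic energy at ωB97M-V/def2-TZVP//B3LYP-D3(BJ)/def2-SVP in the gas phase, and it ends with a reaction energy of -12.5 kcal/mol between the reactant and the product, each at its lowest located minimum, in electronic energy at ωB97X-D/def2-TZVP//B3LYP-D3(BJ)/def2-SVP in the gas phase.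

B: Back to the barrier. Set each level against the level of the geometry, in the same order. What is each shift?

A: In electronic energy in the gas phase, the change from B3LYP-D3(BJ)/def2-SVP to B3LYP-D3(BJ)/def2-TZVP//B3LYP-D3(BJ)/def2-SVP lowers the barrier, counted from the reactant at its lowest located minimum, by 5.6 kcal/mol. For the next level, in electronic energy in the gas phase, the change from B3LYP-D3(BJ)/def2-SVP to M06-2X/def2-TZVP//B3LYP-D3(BJ)/def2-SVP lowers the barrier, counted from the reactant at its lowest located minimum, by 1.9 kcal/mol.

B: And the remaining two?

A: Here, in electronic energy in the gas phase, the change from B3LYP-D3(BJ)/def2-SVP to ωB97M-V/def2-TZVP//B3LYP-D3(BJ)/def2-SVP lowers the barrier, counted from the reactant at its lowest located minimum, by 5.6 kcal/mol. Last in the series, in electronic energy in the gas phase, the change from B3LYP-D3(BJ)/def2-SVP to ωB97X-D/def2-TZVP//B3LYP-D3(BJ)/def2-SVP lowers the barrier, counted from the reactant at its lowest located minimum, by 5.1 kcal/mol.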